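At the reactant end of the path, before any bond has started to change, one molecule stands alone. The step as drawn runs `O=[S:9]1(=O)[CH2:7][CH:1]=[C:5](C(F)(F)F)[CH2:3]1>>O=[S:9]=O.FC(F)(F)[C:5]([CH:1]=[CH2:7])=[CH2:3]`. The step drawn here, read from left to right, is a cheletropic loss of sulfur dioxide from a 3-sulfolene to a diene.

The reactant `O=[S:9]1(=O)[CH2:7][CH:1]=[C:5](C(F)(F)F)[CH2:3]1` is a single five-membered ring of one sulfur atom and four carbon atoms. Going round the ring from the sulfur, S9 is bonded to the methylene carbon C7, C7 to C1, C1 to C5 by the only carbon-carbon double bond of the molecule's ring, C5 to the methylene carbon C3, and C3 back to S9. Besides its two ring bonds, S9 carries two doubly bonded oxygen atoms. C7 and C3 each bear two hydrogen atoms, and C1 bears one. C5 bears no hydrogen atom; it carries the trifluoromethyl group, the only substituent on the ring carbons. That group stands on one atom of the double bond, directly next to C1 and C3, and two bonds away from C7. The two methylene carbons therefore differ as drawn: C3 is attached to the carbon with the trifluoromethyl group, C7 to the carbon with the hydrogen atom.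

Two molecules stand at the other end. `O=[S:9]=O`, sulfur dioxide, holds S9 and both oxygen atoms. The diene `[CH2:7]=[CH:1][C:5](=[CH2:3])C(F)(F)F` holds the four carbon atoms as an open chain in the order C7, C1, C5, C3. C7 and C3 are its two methylene ends, and C1 and C5 are its inner carbons. The trifluoromethyl group remains on C5, and the hydrogen atom remains on C1.

Between the two ends, two bonds break, and both are bonds to the sulfur: C7-S9 breaks and C3-S9 breaks. No new bond joins two atoms that were apart in the reactant. The remaining changes lie in the carbon chain. C7-C1 rises to a double bond, C5-C3 rises to a double bond, and C1-C5 drops to a single bond. The one double bond at the centre of the chain thus gives way to two double bonds at its ends. As drawn, the two sulfur-oxygen bonds stay double, and the trifluoromethyl group stays whole.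

Counted from the minimum at the reactant end of the path, the energies are electronic, at B3LYP-D3(BJ)/def2-SVP in the gas phase; how far a bond has come is measured by the share made of its change in Wiberg bond order from end to end of the path. The barrier comes to 20.6 kcal/mol, the reaction energy to +2.0 kcal/mol. The saddle point has C7-S9 at 2.39 Å (bond order 0.31) and C3-S9 at 2.29 Å (bond order 0.35). At the saddle point the two breaking bonds have come 56% of their way on the mean; its class, 408 steps computed alike, has a median of 54%, with eight of ten from 50% to 58%: this step lies inside that span. Halved at the median of their reaction energies, +1.1 kcal/mol, these steps show a median of 54% at the saddle points of the half with the lower reaction energies and of 55% in the other half: within a point of each other: in this class the two halves do not part; this step is of the half with the higher reaction energies. Three classes computed alike, in the order of their median reaction energies, each with that median and with the median of how far the bonds have come at its saddle points: a 1,3-dipolar cycloaddition of a nitrile sulfide to an alkyne, 205 steps: -75.4 kcal/mol, 18%; a 1,3-dipolar cycloaddition of a diazo compound to an alkene, 657 steps: -23.3 kcal/mol, 34%; this step's class, 408 steps: +1.1 kcal/mol, 54%. Eight of ten or more of the steps of this step's class keep within 4 points of its median; allow for as much on a next step of the class. The def2-SVP basis is too small for the bonds of oxidised sulfur. With the geometries unchanged, a better level, ωB97M-V/def2-TZVP, gives this step a barrier of 34.6 kcal/mol and a reaction energy of +13.9 kcal/mol. At ωB97M-V/def2-TZVP the median reaction energy for this step's class would be about +14 kcal/mol in place of +1.1 kcal/mol. At ωB97M-V/def2-TZVP the median reaction energy for the 1,3-dipolar cycloaddition of a nitrile sulfide to an alkyne would be about -83 kcal/mol in place of -75.4 kcal/mol. At ωB97M-V/def2-TZVP the median reaction energy for the 1,3-dipolar cycloaddition of a diazo compound to an alkene would be about -31 kcal/mol in place of -23.3 kcal/mol.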